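`FC(F)(F)[C:3]#[N+:4][O-:1].c1coc([C:6]#[N:5])n1>>FC(F)(F)[c:3]1[n:4][o:1][c:6](-c2ncco2)[n:5]1`

`[CH:3]#[N+:4][O-:1].c1coc([C:6]#[N:5])n1>>c1coc(-[c:6]2[o:1][n:4][cH:3][n:5]2)n1`

One class holds both reactions shown: taken from left to right as drawn, either one is a 1,3-dipolar cycloaddition of a nitrile oxide to a cyano group.

Both the trifluoromethyl member and the hydrogen member have the same molecule on the left-hand side: an oxazole ring whose carbon between the ring oxygen and the ring nitrogen carries a cyano group, with C6 as the cyano carbon and N5 as the cyano nitrogen. Beside it stands a nitrile oxide, a chain of C3, N4 and O1 with a triple bond C3-N4, a positive formal charge on N4 and a negative formal charge on O1. Each right-hand side is a single molecule with no formal charges. It holds a new ring of five atoms, C3, N4, O1, C6 and N5, and the oxazole ring is attached to this new ring at C6. Two bonds stand on the right-hand side that the left-hand side lacks: C3-N5 and O1-C6. No bond between labelled atoms is gone outright; what is gone are the triple bonds C3-N4 and N5-C6, both of which are ring bonds on the right-hand side. The one group that is changed is the substituent on C3: the trifluoromethyl group in the trifluoromethyl member, a hydrogen atom in the hydrogen member. It sits on C3 of the nitrile oxide on the left-hand side and on C3 of the new ring on the right-hand side, so on each side it stands directly on an atom whose bonds change.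

Neither the kind of energy nor the medium changes: each number is an electronic reaction energy in the gas phase; the structures of reactants and products were optimised once, at B3LYP-D3(BJ)/def2-SVP, and both levels use them; lower means more negative or less positive, and a lower member is named only where the two differ by more than 1.0 kcal/mol; right-hand side less left-hand side, taken between the separate, relaxed molecules of the two sides: that is either member's reaction energy.

The trifluoromethyl member has a reaction energy of -55.7 kcal/mol at B3LYP/def2-SVP, the hydrogen member one of -53.8 kcal/mol, so that the trifluoromethyl member lies 1.9 kcal/mol lower.

At B3LYP-D3(BJ)/def2-SVP the reaction energy of the trifluoromethyl member is -59.6 kcal/mol and that of the hydrogen member -57.0 kcal/mol: a difference of 2.6 kcal/mol, and the trifluoromethyl member lies lower.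

The difference, the hydrogen member's reaction energy less the trifluoromethyl member's, is itself a reaction energy: that of a formal exchange, the hydrogen member's reaction run forwards and the trifluoromethyl member's run backwards.

The step from B3LYP/def2-SVP to B3LYP-D3(BJ)/def2-SVP changes the reaction energy of the trifluoromethyl member by -3.9 kcal/mol and that of the hydrogen member by -3.2 kcal/mol: the difference goes from +1.9 kcal/mol to +2.6 kcal/mol, a change of 0.7 kcal/mol.

For 60 counted pairs from 45 reactions of the class, by size, reaction energies shift by 4.4 kcal/mol in the median and differences change by 0.4 kcal/mol; eight in ten differences change by no more than 0.8 kcal/mol; ranking is possible at B3LYP/def2-SVP for 38 pairs: at B3LYP-D3(BJ)/def2-SVP the ranking comes out the same in 38, opposite in none, too close to call in none; this pair is one of the pairs counted for the class.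

If a further pair from the class is to be judged, take the difference at B3LYP-D3(BJ)/def2-SVP to be its value at B3LYP/def2-SVP: within 0.8 kcal/mol of that value eight times out of ten; the ranking is kept in 38 of 38 ranked pairs; for a single reaction energy the median shift is 4.4 kcal/mol: at least twice a difference's 0.4 kcal/mol; agreement between the two settings is counted; the accuracy of either level is a separate matter.

For this pair the rule is off by 0.7 kcal/mol, a miss within the 0.8 kcal/mol that covers eight pairs in ten; the trifluoromethyl member stays the lower member, at B3LYP/def2-SVP and at B3LYP-D3(BJ)/def2-SVP.

How often such an estimate holds was counted on some computed cases of the class; for further cases it may hold less often.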